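`CCC[C:6]1=[C:9](OC)[CH2:2][C:8](=O)[O:4][CH2:7]1>>CCC[C:6]([C:9](OC)=[CH2:2])=[CH2:7].O=[C:8]=[O:4]`

`CO[C:9]1=[C:6](OC(C)=O)[CH2:7][O:4][C:8](=O)[CH2:2]1>>CO[C:9]([C:6](OC(C)=O)=[CH2:7])=[CH2:2].O=[C:8]=[O:4]`

Each of the two reactions drawn here, read from left to right, is a retro-hetero-Diels-Alder loss of carbon dioxide from a 3,6-dihydro-2-pyranone to a diene.

The single change between the two structures is the group on C6: a propyl group in the propyl member, an acetoxy group in the acetoxy member. Each reactant is a six-membered ring of five carbons and one oxygen, a cyclic ester. In both members the ring oxygen O4 is bonded to the carbonyl carbon C8 and to the methylene carbon C7, C8 is bonded to the methylene carbon C2, and the ring double bond joins C6 to C9, which bears a methoxy group. Both reactions break the same two bonds, C2-C8 and C7-O4, and no bond forms between atoms that were unbonded in the reactant. Within the remaining framework, C2-C9, C6-C7 and C8-O4 each rise to a double bond, and C9-C6 drops to a single bond. The varied group stands on an atom that is an end of neither breaking bond: C6 is directly next to C7, which is parted from O4. The ring falls into two fragments. One is carbon dioxide, made up of C8, O4 and the carbonyl oxygen. The other is an open-chain diene with methylene ends at C2 and C7, bearing the methoxy group on C9 and the varied group on C6.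

A gap is called only where it is larger than 1.0 kcal/mol; for either member a barrier is the height above the reactant at its lowest located minimum; all barriers here are electronic energies in the gas phase; each structure is the one optimised at B3LYP-D3(BJ)/def2-SVP, whatever the level of its energy.

For the propyl member the barrier at M06-2X/def2-TZVP is 35.7 kcal/mol, for the acetoxy member it is 38.9 kcal/mol, a gap of 3.2 kcal/mol with the propyl member as the lower.

The barriers at ωB97M-V/def2-TZVP are 33.6 kcal/mol for the propyl member and 36.6 kcal/mol for the acetoxy member; the propyl member's is the lower by 3.0 kcal/mol.

Going from M06-2X/def2-TZVP to ωB97M-V/def2-TZVP, the barrier of the propyl member moves by -2.1 kcal/mol, that of the acetoxy member by -2.3 kcal/mol; the gap, the acetoxy member's barrier less the propyl member's, goes from +3.2 kcal/mol to +3.0 kcal/mol: a move of 0.2 kcal/mol.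

Across 387 counted pairs of 306 reactions in this class, a single barrier moves by a median of 1.5 kcal/mol, the gap of a pair by a median of 0.2 kcal/mol, signs left aside; eight of ten gaps keep within 0.4 kcal/mol; counted over the 255 pairs whose gap is called at M06-2X/def2-TZVP: the same order at ωB97M-V/def2-TZVP in 243, the other order in none, too close to call in 12; this pair is one of those counted.

With a further pair of the class in view, carry the gap over from M06-2X/def2-TZVP to ωB97M-V/def2-TZVP unchanged and allow 0.4 kcal/mol, which covers eight cases of ten; a barrier by itself moves by 1.5 kcal/mol in the median, at least twice as far as a gap (0.2 kcal/mol); what is counted is how the change of level carries through a pair, not the error of either level.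

The gap of this pair moves by 0.2 kcal/mol, which lies within the 0.4 kcal/mol of eight in ten; the propyl member has the lower barrier at M06-2X/def2-TZVP and at ωB97M-V/def2-TZVP alike: the order holds.

How often such an estimate holds was counted on some computed cases of the class; for further cases it may hold less often.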